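The one bond to be made in `N#C[C:3](=[CH2:7])[CH-:9][N+:5]#[C:8]c1cccc([N+](=O)[O-])c1>>N#C[C:3]1=[CH:9][N:5]=[C:8](c2cccc([N+](=O)[O-])c2)[CH2:7]1` is C8-C7, and no bond is broken as drawn. The step drawn here, read from left to right, is a 1,5-electrocyclisation of a C-vinyl nitrile ylide. The reactant is an open chain of five atoms, C7, C3, C9, N5 and C8, in that sequence. C7 is a terminal methylene carbon, double-bonded to C3. C3 carries the cyano group and is singly bonded to C9. C9 bears one hydrogen and the formal negative charge. N5, its neighbour, bears the formal positive charge and is triple-bonded to C8. C8 carries a phenyl ring with a nitro group meta to the point of attachment, and it has no hydrogen. C7 and C8 are the two ends of the chain, and joining them closes a five-membered ring of N5 and four carbons. In the drawing, C3-C7 drops to a single bond, C9-C3 rises to a double bond, and C8-N5 passes from triple to double. The product is neutral, with the formal charges on C9 and N5 gone: C7 is now a ring methylene between C3 and C8, C9 is a ring carbon bearing one hydrogen, and C8 is the carbon of a ring imine unit that keeps the nitrophenyl substituent. The geometries come from B3LYP-D3(BJ)/def2-SVP; the barriers, electronic energies in the gas phase, count from the reactant at its lowest located minimum. The barrier of this step: 12.4 kcal/mol at B3LYP-D3(BJ)/def2-SVP; 11.5 kcal/mol at B3LYP-D3(BJ)/def2-TZVP; the move, -0.9 kcal/mol. Its class, 145 steps computed alike, has a median of -0.6 kcal/mol for that change, with eight of ten from -1.0 kcal/mol to -0.4 kcal/mol: this step lies inside that span. For a next step of this class computed alike, add the class's median to its barrier at B3LYP-D3(BJ)/def2-SVP and allow 0.4 kcal/mol either way for the barrier at B3LYP-D3(BJ)/def2-TZVP: eight of ten or more of the steps counted came within the allowance. Left as it stands, this step's 12.4 kcal/mol at B3LYP-D3(BJ)/def2-SVP lies 0.9 kcal/mol from its barrier at B3LYP-D3(BJ)/def2-TZVP; the sum with the median is 11.8 kcal/mol, 0.3 kcal/mol the distance left: within the allowance. This step belongs to the 145 steps counted.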